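Which number is the barrier of this step, when one saddle point can be quoted in so many ways?

Begin with the step as drawn: `[CH2:6]=[S+:4][O-:3].C/[CH:9]=[CH:8]\c1cc(F)cc(F)c1>>C[C@@H:9]1[O:3][S:4][CH2:6][C@@H:8]1c1cc(F)cc(F)c1`. On the left, C6 is a methylene end bonded to S4, and S4 carries O3. S4 bears the formal positive charge and O3 the negative one. In the alkene, C9 bears a methyl group and C8 bears a phenyl ring with two fluorine atoms. As drawn, from left to right, this step is a 1,3-dipolar cycloaddition of a sulfine (a thiocarbonyl oxide) to an alkene. The two new bonds, C6-C8 and O3-C9, form in this step, and the product ring holds C9, O3, S4, C6 and C8. The reacting atoms form a ring of five atoms at the transition state, which is exo, with methyl as the reference group.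

How high is the climb to that saddle point? How far does the number move with the kind of energy, with the level and with the medium?

One convention comes first: the level is ωB97M-V/def2-TZVP//B3LYP-D3(BJ)/def2-SVP in the gas phase and the energies are given in electronic energy, unless something else is named; a barrier is counted from the separated molecules. On that footing, the calculation finds a barrier of 19.9 kcal/mol in electronic energy above the separated molecules at ωB97M-V/def2-TZVP//B3LYP-D3(BJ)/def2-SVP in the gas phase. The next kind of energy brings a barrier of 21.4 kcal/mol in electronic energy with zero-point energy above the separated molecules at ωB97M-V/def2-TZVP//B3LYP-D3(BJ)/def2-SVP in the gas phase. After that comes a barrier of 20.8 kcal/mol in enthalpy above the separated molecules at ωB97M-V/def2-TZVP//B3LYP-D3(BJ)/def2-SVP in the gas phase.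

The free energy of activation is the difference in Gibbs free energy between the transition state and the separated reactants, at a stated temperature and standard state. For this step, the harmonic treatment brings a barrier of 34.3 kcal/mol in free energy (harmonic, 1 atm) above the separated molecules at ωB97M-V/def2-TZVP//B3LYP-D3(BJ)/def2-SVP in the gas phase. The treatment of the low modes then brings a barrier of 34.7 kcal/mol in free energy (low modes after Grimme, 1 atm) above the separated molecules at ωB97M-V/def2-TZVP//B3LYP-D3(BJ)/def2-SVP in the gas phase. The standard state is the last thing to vary, and the harmonic treatment now stands at a barrier of 32.4 kcal/mol in free energy (harmonic, 1 M) above the separated molecules at ωB97M-V/def2-TZVP//B3LYP-D3(BJ)/def2-SVP in the gas phase. Its counterpart with the low modes treated is a barrier of 32.8 kcal/mol in free energy (low modes after Grimme, 1 M) above the separated molecules at ωB97M-V/def2-TZVP//B3LYP-D3(BJ)/def2-SVP in the gas phase.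

Now keep the geometries and change the level of theory. The barrier in electronic energy above the separated molecules in the gas phase, always with the saddle point and the minima on both sides as optimised at B3LYP-D3(BJ)/def2-SVP, comes to 8.9 kcal/mol at B3LYP-D3(BJ)/def2-SVP, 19.8 kcal/mol at M06-2X/def2-TZVP, 16.0 kcal/mol at PBE0-D3(BJ)/def2-TZVP, 22.3 kcal/mol at ωB97X-D/def2-TZVP and 19.9 kcal/mol at ωB97M-V/def2-TZVP. Each of these levels can also be set against the level of the geometry itself. First, going from B3LYP-D3(BJ)/def2-SVP to M06-2X/def2-TZVP//B3LYP-D3(BJ)/def2-SVP, in electronic energy in the gas phase, raises the barrier, counted from the separated molecules, by 10.9 kcal/mol. Next, going from B3LYP-D3(BJ)/def2-SVP to PBE0-D3(BJ)/def2-TZVP//B3LYP-D3(BJ)/def2-SVP, in electronic energy in the gas phase, raises the barrier, counted from the separated molecules, by 7.1 kcal/mol. Then, going from B3LYP-D3(BJ)/def2-SVP to ωB97X-D/def2-TZVP//B3LYP-D3(BJ)/def2-SVP, in electronic energy in the gas phase, raises the barrier, counted from the separated molecules, by 13.4 kcal/mol.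

The medium comes last, with two solvents and two continuum models for each. To begin, going from the gas phase to a conductor-like polarizable continuum model of acetonitrile at B3LYP-D3(BJ)/def2-SVP, in electronic energy, raises the barrier, counted from the separated molecules, by 2.3 kcal/mol. Next, going from the gas phase to the SMD (solvation model based on density) continuum model of acetonitrile at B3LYP-D3(BJ)/def2-SVP, in electronic energy, raises the barrier, counted from the separated molecules, by 1.4 kcal/mol. For the other solvent, going from the gas phase to a conductor-like polarizable continuum model of toluene at B3LYP-D3(BJ)/def2-SVP, in electronic energy, raises the barrier, counted from the separated molecules, by 1.2 kcal/mol. Finally, going from the gas phase to the SMD (solvation model based on density) continuum model of toluene at B3LYP-D3(BJ)/def2-SVP, in electronic energy, moves the barrier, counted from the separated molecules, by 0.9 kcal/mol, which counts as about the same.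

Where does the step lead? The step has a reaction energy of -32.3 kcal/mol in electronic energy between the minima at the two ends of the path at ωB97M-V/def2-TZVP//B3LYP-D3(BJ)/def2-SVP in the gas phase. It also has a reaction energy of -36.7 kcal/mol in electronic energy between the minima at the two ends of the path at B3LYP-D3(BJ)/def2-SVP in the gas phase.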